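`C/[C:5](N)=[C:8](/C)N[CH:6]=[O:2]`

The ring of atoms in which the bonds change is, at the saddle point, a ring of four atoms, C5, C8, C6 and O2, in the step drawn as `C/[C:5](N)=[C:8](/C)N[CH:6]=[O:2]>>C[C:5]1(N)[O:2][CH:6]2N[C:8]21C`. The steps of one class all share one pattern of changing bonds between the same elements; in this step a carbon-carbon bond forms, a carbon-oxygen bond forms, a carbon-carbon double bond becomes a single bond and a carbon-oxygen double bond becomes a single bond; the members are steps that start from one molecule, taken from a public data set and computed anew. The sorting looks at the changing bonds and at which of them share an atom, at nothing beyond in the molecule; the members hold up to 9 non-hydrogen atoms. The reactant is a single open-chain molecule built around the carbon-carbon double bond between C5 and C8. C5 bears a methyl group and an amino group. C8 bears a methyl group and the nitrogen of a formamide group. That nitrogen carries one hydrogen and links C8 to C6, the formyl carbon, which bears one hydrogen and is double-bonded to O2. In the step, C8-C6 forms between the two carbons on either side of that nitrogen, and C5-O2 forms between the amino-bearing carbon and the formyl oxygen. C8-C5 drops to a single bond, and C6-O2 drops to a single bond. The product is bicyclic: a four-membered ring of C5, O2, C6 and C8 shares the new bond C8-C6 with a three-membered ring closed by the nitrogen. C5 now bears O2 as well as its amino group, O2 is an ether oxygen, and C6 and C8 each have four single bonds.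

In this class one molecule passes through the saddle point; level, geometries and harmonic frequencies: B3LYP-D3(BJ)/def2-SVP, gas phase; both barriers count from the minimum at the reactant end of the path. No vibration is ever at rest; what all of them keep at absolute zero is the zero-point energy, and its change enters the barrier. In electronic energy the barrier is 68.4 kcal/mol, with zero-point energy 67.0 kcal/mol: this step's correction comes to -1.4 kcal/mol. 107 of this class's steps give a median correction of -1.6 kcal/mol; their middle four fifths span -2.5 kcal/mol to -1.0 kcal/mol; the step told here lies inside that range. For a further step of the class: its electronic barrier less 1.6 kcal/mol, margin 0.9 kcal/mol: enough in at least four of five counted steps. Checked on this step itself: 66.8 kcal/mol from the rule, 67.0 kcal/mol from the calculation, a distance of 0.2 kcal/mol, inside the margin.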